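`FC(F)(F)[C:9](/[CH:2]=[CH:3]\[CH:8]=[CH2:7])=[CH2:1]>>FC(F)(F)[C:9]1=[CH:2][CH:3]=[CH:8][CH2:7][CH2:1]1`

`CC(=O)[C:9](/[CH:2]=[CH:3]\[CH:8]=[CH2:7])=[CH2:1]>>CC(=O)[C:9]1=[CH:2][CH:3]=[CH:8][CH2:7][CH2:1]1`

Taken from left to right as drawn, each of the two reactions is a 6 pi electrocyclic ring closure.

The trifluoromethyl member and the acetyl member share one carbon backbone, labelled alike, and one set of bond changes. On the left-hand side of each stands an open chain of six carbon atoms, running C1, C9, C2, C3, C8, C7, with three double bonds and a methylene end at C1 and at C7. On the right-hand side of each stands a ring of six carbon atoms with two double bonds. The right-hand side has one bond between atoms that are unconnected on the left-hand side: C7-C1 forms and closes the ring. C9-C1, C3-C2 and C7-C8 each drop to a single bond, and C2-C9 and C8-C3 each rise to a double bond. The one group that is changed is the substituent on C9: a trifluoromethyl group in the trifluoromethyl member, an acetyl group in the acetyl member. On each side of both reactions it sits on C9, an atom whose bonds to C1 and C2 change. On the left-hand side, that atom carries the double bond to C1, one end of the new bond. On the right-hand side, it is a ring atom next to C1 and carries the double bond to C2.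

In the solvent model no structure is relaxed again: reactants and products stand as optimised in the gas phase; both reaction energies are defined alike: the difference between the reactant and the product, each at its lowest located minimum, with the left-hand side subtracted; a difference of 1.0 kcal/mol or less is too close to call; above that, the lower reaction energy is the more negative or less positive one; the reaction energies compared are electronic ones, from the single level B3LYP-D3(BJ)/def2-SVP.

Taken in the gas phase, the reaction energy is -23.1 kcal/mol in the trifluoromethyl member's case and -24.1 kcal/mol in the acetyl member's: a difference of 1.0 kcal/mol, too close to call.

The trifluoromethyl member has a reaction energy of -22.9 kcal/mol in a conductor-like polarizable continuum model of toluene, the acetyl member one of -24.0 kcal/mol; the acetyl member's reaction energy is the lower of the two, by 1.1 kcal/mol.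

On paper, the acetyl member's reaction forwards and the trifluoromethyl member's backwards add up to an exchange, whose energy is the acetyl member's reaction energy less the trifluoromethyl member's.

The shifts from the gas phase to the conductor-like model of toluene are +0.2 kcal/mol (the trifluoromethyl member) and +0.1 kcal/mol (the acetyl member); the difference was -1.0 kcal/mol and becomes -1.1 kcal/mol: a change of 0.1 kcal/mol.

From 88 reactions of this class 108 pairs were formed and counted: the median sizes are 0.2 kcal/mol for the shift of a reaction energy and 0.1 kcal/mol for the change of a difference; in eight pairs out of ten the change stays at 0.3 kcal/mol or less; for the 81 pairs that can be ranked in the gas phase, the ranking in the conductor-like model of toluene is the same in 77, reversed in none and too close to call in 4; the pairs counted for the class include this pair.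

On a further pair from this class, estimate the difference in the conductor-like model of toluene by the one in the gas phase; eight times out of ten the two lie within 0.3 kcal/mol; the ranking is kept in 77 of 81 ranked pairs; single reaction energies are shifted at least twice as much, 0.2 kcal/mol against 0.1 kcal/mol in the median; the 0.3 kcal/mol reflects how the differences scatter, not how accurate the continuum model is.

Held against that rule, this pair's difference changes by 0.1 kcal/mol, within the rule's 0.3 kcal/mol; in the gas phase no lower member can be named, while in the conductor-like model of toluene the acetyl member lies lower.

How often such an estimate holds was counted on some computed cases of the class; for further cases it may hold less often.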